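The hydroxymethyl member is drawn as `[CH2:5]=[N+:8]=[N-:4].C/[CH:6]=[CH:7]/CO>>C[C@H:6]1[N:4]=[N:8][CH2:5][C@@H:7]1CO`, and the methyl member as `[CH2:5]=[N+:8]=[N-:4].C/[CH:7]=[CH:6]/C>>C[C@H:7]1[CH2:5][N:8]=[N:4][C@@H:6]1C`. The two reactions drawn here belong to one class: read from left to right, each is a 1,3-dipolar cycloaddition of a diazo compound to an alkene.

The single change between the two structures is the group on C7: a hydroxymethyl group in the hydroxymethyl member, a methyl group in the methyl member. This group stands directly on an atom that gains a bond. In both members the diazo compound is diazomethane, with C5 as its carbon end, N8 as its central nitrogen and N4 as its terminal nitrogen. The alkene has its double bond between C6 and C7, and C6 bears a methyl group. Two bonds form: C5-C7 and N4-C6. No bond is drawn as breaking; C5-N8 drops to a single bond, and C7-C6 drops to a single bond. Each product is a ring of five atoms, C5, N8, N4, C6 and C7, with a double bond between N4 and N8, a methyl group on C6 and the changed group on C7.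

The two barriers have one kind of zero: the separated molecules; no structure is optimised anew for either level: the geometries are those of B3LYP-D3(BJ)/def2-SVP; electronic energy and the gas phase hold for every barrier here; gaps of 1.0 kcal/mol or less are left uncalled. The barriers at B3LYP-D3(BJ)/def2-SVP are 14.1 kcal/mol for the hydroxymethyl member and 15.4 kcal/mol for the methyl member, a gap of 1.3 kcal/mol with the hydroxymethyl member as the lower. At ωB97M-V/def2-TZVP one finds a barrier of 17.6 kcal/mol for the hydroxymethyl member and of 19.0 kcal/mol for the methyl member; between the two lies a gap of 1.4 kcal/mol, the hydroxymethyl member being the lower. With the change of level the hydroxymethyl member's barrier moves by +3.5 kcal/mol and the methyl member's by +3.6 kcal/mol; the gap, the methyl member's barrier less the hydroxymethyl member's, goes from +1.3 kcal/mol to +1.4 kcal/mol: a move of 0.1 kcal/mol. Across 122 counted pairs of 139 reactions in this class, a single barrier moves by a median of 3.6 kcal/mol, the gap of a pair by a median of 0.3 kcal/mol, signs left aside; eight of ten gaps keep within 0.6 kcal/mol; 102 of the pairs have a gap that is called at B3LYP-D3(BJ)/def2-SVP: at ωB97M-V/def2-TZVP the order is kept in 99 of these, turned round in none and too close to call in 3; the count holds this pair too. For a further pair of this class, the gap at B3LYP-D3(BJ)/def2-SVP stands for the gap at ωB97M-V/def2-TZVP, give or take 0.6 kcal/mol in eight cases of ten; the barriers themselves move at least twice as far: 3.6 kcal/mol in the median against 0.3 kcal/mol; these numbers leave aside how near either level comes to the truth. The gap of this pair moves by 0.1 kcal/mol, which lies within the 0.6 kcal/mol of eight in ten; the hydroxymethyl member has the lower barrier at B3LYP-D3(BJ)/def2-SVP and at ωB97M-V/def2-TZVP alike: the order holds.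

How often such an estimate holds was counted on some computed cases of the class; for further cases it may hold less often.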